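Student: For the step `Cc1cccc([C:8]#[N+:3][S-:1])c1.CC(=O)[C:2]#[CH:7]>>CC(=O)[c:2]1[s:1][n:3][c:8](-c2cccc(C)c2)[cH:7]1`, how high is the barrier, and what does the transition state look like?

Tutor: A forecaster looked at these structures with no calculation at hand. The forecaster thought of the nitrile sulfide as a high-energy and weakly bound dipole with a small gap between its frontier orbitals. Before we follow that reasoning any further, let us be clear about what is drawn.

The step drawn here, read from left to right, is a 1,3-dipolar cycloaddition of a nitrile sulfide to an alkyne.

Partner A is `Cc1cccc([C:8]#[N+:3][S-:1])c1`, which bears S1, N3 and C8, and partner B is `[CH:7]#[C:2]C(C)=O`, which bears C2 and C7. Look at partner A from one end to the other. C8 carries the methyl-substituted benzene ring and is triply bonded to N3, which bears a formal positive charge, and N3 is joined to S1, which bears a formal negative charge. In partner B, C2 carries the acetyl group and is triply bonded to C7, the terminal carbon with its hydrogen. Two bonds form: C8-C7 and S1-C2. On the right of the arrow, S1, N3, C8, C7 and C2 all stand in one ring, with the acetyl group still on C2 and the benzene ring still on C8.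

Now back to the forecaster, who had the other molecule to consider as well. The forecaster judged partner B an electron-poor alkyne with a triple bond polarized by the acetyl group. The forecaster reasoned that these two features pointed to a low barrier. The forecaster reasoned that the strong release of energy on closing the ring should place the transition state early on the path. The forecaster pictured long forming bonds at that point.

The two forming bonds were then taken one at a time. The forecaster reasoned that C7 should be the most electrophilic site of partner B and that C8 should pair with it. The C8-C7 distance should therefore be the shorter of the two at the transition state. The forecaster expected the S1-C2 distance to be considerably longer because it pictured S1 as large and soft and C2 as the less electrophilic carbon.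

So much for reasoning from the drawing. Let us now go through the calculation one question at a time, starting with geometry, and settle each item as we reach it.

What do the forming bonds measure at the saddle point? The optimised structure has C8-C7 measuring 2.23 Å at the transition state. The forecast of 2.25 Å for C8-C7 was 0.02 Å too long, which counts as a hit. At the sulfur end the calculation has S1-C2 measuring 2.85 Å. The forecast of 2.55 Å for S1-C2 was 0.30 Å too short. For scale, the finished bonds appear with C8-C7 measuring 1.43 Å at the product end of the path and S1-C2 measuring 1.74 Å.

Your first question was about height, and for that we need a convention: unless something else is named, an energy here is an electronic energy with zero-point energy at M06-2X/def2-TZVP on geometries from B3LYP-D3(BJ)/def2-SVP in the gas phase, and a barrier is counted from the complex of the two partners. It helps to begin with what it costs to bring the partners into their shapes at the saddle point. Here the electronic distortion energy of partner A at B3LYP-D3(BJ)/def2-SVP in the gas phase, 11.6 kcal/mol, is larger than that of partner B, 5.7 kcal/mol. Set against that cost stands an electronic interaction energy of -14.4 kcal/mol between the two distorted partners at the transition state at B3LYP-D3(BJ)/def2-SVP in the gas phase. The 11.6 kcal/mol of electronic energy to distort partner A, the 5.7 kcal/mol of electronic energy to distort partner B and the electronic interaction energy of -14.4 kcal/mol between them add up to the barrier of 2.9 kcal/mol in electronic energy above the separated molecules at B3LYP-D3(BJ)/def2-SVP in the gas phase. That is one way of keeping the books. Next comes the barrier you asked about, a 16.0 kcal/mol barrier in electronic energy with zero-point energy above the complex of the two partners at M06-2X/def2-TZVP//B3LYP-D3(BJ)/def2-SVP in the gas phase. The blind forecast of 9.0 kcal/mol for the barrier in electronic energy with zero-point energy above the complex of the two partners at M06-2X/def2-TZVP//B3LYP-D3(BJ)/def2-SVP in the gas phase was 7.0 kcal/mol too low.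

What lies beyond the saddle point? The path has a single stage. Its two ends are separated by a reaction energy in electronic energy with zero-point energy between the minima at the two ends of the path at M06-2X/def2-TZVP//B3LYP-D3(BJ)/def2-SVP in the gas phase that comes to -72.4 kcal/mol.

That leaves your second question, the look of the transition state, and here one definition has to come in: by bond order is meant the Wiberg bond order in the IAO basis, by charge the IAO charge, at B3LYP-D3(BJ)/def2-SVP. The frontier orbitals of the two partners are a useful place to begin: the gap from the HOMO of partner A to the LUMO of partner B at B3LYP-D3(BJ)/def2-SVP, 3.9 eV, is smaller than the gap from the HOMO of partner B to the LUMO of partner A at B3LYP-D3(BJ)/def2-SVP, 5.5 eV. Between the partners at the saddle point, partner A has given up 0.10 e of charge at the transition state, and partner B has taken up 0.10 e of charge at the transition state. Turn now to the bonds themselves. The two bonds drawn triple in the partners show a C8-N3 bond order of 2.14 at the transition state and a C7-C2 bond order of 2.58. The forming bonds show a C8-C7 bond order of 0.26 and an S1-C2 bond order of 0.17. Measured against the whole path, C8-C7 stands at 21% of its change in bond order, and S1-C2 stands at 14% of its change in bond order. The two forming bonds have made 18% of their change in bond order on average. The blind forecast that the transition state would be early holds: this is an early transition state.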